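The reactant `N[CH2:5][CH:9]=O` is a chain of two carbon atoms. C5 carries the amino group and the hydrogen H5. Its neighbour C9 is the formyl carbon, doubly bonded to oxygen and bearing the hydrogen H9. The labelled reaction is `N[CH2:5][CH:9]=O>>N[CH:5]=[C:9]=O.[H][H]`. The products are `N[CH:5]=[C:9]=O` and `[H][H]`. Two bonds break, C5-H5 and C9-H9, and one bond forms, H9-H5. C5-C9 rises to a double bond. At the transition state the reacting atoms form a ring of four atoms.

From the structures alone, the forecaster reasoned that two carbon-hydrogen bonds would have to be stretched before the new bond between the hydrogens could pay anything back. It thought that the small ring would give poor overlap for that new bond, and that the amino group and the carbonyl oxygen would soften the cost only slightly. A very costly step was therefore expected. The forecaster mistakenly judged the formyl bond to be the weaker of the two carbon-hydrogen bonds (the weaker is C5-H5, next to both the amino group and the carbonyl), and it expected the formyl bond to stretch before the bond between the hydrogens closed. The forecaster assumed an energetically unfavourable reaction, so the saddle point should look like the products. It expected the motions to overlap enough that no hidden intermediate would appear.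

The path is now followed from the reactant end to the product end. Two conventions apply throughout: the level is B3LYP-D3(BJ)/def2-SVP in the gas phase and the energies are given in electronic energy, unless something else is named; a barrier is counted from the minimum at the reactant end of the path. In addition, the charges are IAO charges and the bond orders are of Wiberg's kind, in the IAO basis.

The place to look in the opening part of the stretch is the pair of carbon-hydrogen bonds, set against the distance between the two hydrogens. In the calculation, 26% into the stretch of the path in which the bonds change, the electronic energy at B3LYP-D3(BJ)/def2-SVP in the gas phase stands at 48.9 kcal/mol above the minimum at the reactant end of the path; H9-H5 is 1.86 Å long (bond order 0.00), C5-H5 is 1.58 Å long (0.36), C9-H9 is 1.13 Å long (0.86). As for the sequence of the bonds at C5 and between the hydrogens, along the path H9-H5 lags behind C5-H5. For the two carbon-hydrogen bonds, along the path C9-H9 lags behind C5-H5.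

The next question is where the top of the path lies. According to the computed path, the transition state comes at 67% of the stretch of the path in which the bonds change. The climb to that point comes out as a barrier of 76.9 kcal/mol in electronic energy above the minimum at the reactant end of the path at B3LYP-D3(BJ)/def2-SVP in the gas phase. A single-point energy on the same geometry yields a barrier of 82.3 kcal/mol in electronic energy above the minimum at the reactant end of the path at ωB97M-V/def2-TZVP//B3LYP-D3(BJ)/def2-SVP in the gas phase. On the height, the blind forecast of 82.0 kcal/mol for the barrier in electronic energy above the minimum at the reactant end of the path at B3LYP-D3(BJ)/def2-SVP in the gas phase was 5.1 kcal/mol too high. Regarding the character of the saddle point, the blind forecast that the transition state would be late does not hold: judged by how far the bond changes have come, the transition state is central.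

Beyond the top, what remains to inspect is the hydrogen molecule and its distance from the two carbons. Close to the product end, 97% into the stretch of the path in which the bonds change, the electronic energy at B3LYP-D3(BJ)/def2-SVP in the gas phase stands at 55.1 kcal/mol above the minimum at the reactant end of the path; H9-H5 is 0.77 Å long (bond order 0.87), C5-H5 is 2.32 Å long (0.01), C9-H9 is 1.98 Å long (0.05).

Two matters are still to be settled. For the formyl bond and the bond between the hydrogens, the blind forecast that C9-H9 would change before H9-H5 along the path has the numbers leaning in its favour: the bond orders put C9-H9 slightly ahead, though not by enough on every measure for a firm call. The forecast that the path would run in one stage holds: along the path the bonds change in one stage.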